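Start with what cannot be in dispute, the part both paths share. Both leave from one six-membered ring, `O=[S@:7]1[CH2:3][C:8](c2ccccn2)=[CH:9][CH2:2][O:4]1`, and both arrive at the same two molecules: `O=[S@:7]1[CH2:3][C:8](c2ccccn2)=[CH:9][CH2:2][O:4]1>>O=[S:7]=[O:4].c1ccc([C:8](=[CH2:3])[CH:9]=[CH2:2])nc1`. Reading the labels, the ring runs S7, C3, C8, C9, C2, O4 and back to S7. S7 carries a second oxygen outside the ring, and C8 carries the pyridine ring. Two bonds break, C3-S7 and C2-O4. The drawing asks for a reshuffling among the atoms that remain: C8-C9 drops to a single bond, C3-C8 and C9-C2 each rise to a double bond, and O4-S7 rises to a double bond. S7 and O4 leave as sulfur dioxide, `O=S=O`, and the four carbons C3, C8, C9 and C2 stay behind in the diene `[CH2:2]=[CH:9][C:8](=[CH2:3])c1ccccn1`, with the pyridine ring still on C8.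

With the same bonds on both sides of the fork, what is left to tell the paths apart? A name. One path goes by endo, the other by exo, and in each the reacting atoms form a ring of six atoms at the transition state. The drawing says nothing beyond that, and a careful reader asks three things before accepting any difference. How long are the two breaking bonds at each saddle point? How high is each barrier? And in what do the two transition states differ?

Begin with the endo path, and ask for the geometry alone. Its optimised saddle point has C3-S7 at 2.19 Å and C2-O4 at 2.01 Å at the endo transition state. The same two bonds now need measuring on the exo path, where the calculation has C3-S7 at 2.25 Å and C2-O4 at 2.01 Å at the exo transition state. Distances give a shape; the height of the path is a separate question.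

A barrier means something only once its reference is stated: unless something else is named, an energy here is an electronic energy at ωB97M-V/def2-TZVP on geometries from B3LYP-D3(BJ)/def2-SVP in the gas phase, and a barrier is counted from the reactant at its lowest located minimum. The end of the path can be pinned down first. What does the calculation give for the two sides of the reaction? The reaction energy in electronic energy between the separate, relaxed molecules of the two sides at ωB97M-V/def2-TZVP//B3LYP-D3(BJ)/def2-SVP in the gas phase on the exo path, 12.5 kcal/mol, and that on the endo path, 12.5 kcal/mol, are about the same.

Now the question that the fork raises. How high is each barrier, and is there a gap between them? From the exo path to the endo path the barrier in electronic energy above the reactant at its lowest located minimum at ωB97M-V/def2-TZVP//B3LYP-D3(BJ)/def2-SVP in the gas phase goes down by 1.8 kcal/mol, from 26.3 kcal/mol to 24.5 kcal/mol. A gap is a claim, and it needs stating plainly: the endo path is favoured over the exo path, of the paths computed.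

What, then, separates the two saddle points? How far each breaking bond has travelled has to be put on a common footing, and the measure needs defining: the bond orders are of Wiberg's kind, in the IAO basis, at B3LYP-D3(BJ)/def2-SVP. Where on the path does each transition state stand? The transition state is central in both paths. Do the two differ in the progress of the breaking bonds? The two paths are about the same in the C2-O4 distance, the mean share of their change in bond order that the two breaking bonds have made and the synchronicity, all at the transition state. And the carbon-sulfur bond, measured across the fork? C3-S7 at the exo transition state, 2.25 Å, is longer than that bond at the endo transition state, 2.19 Å.

One check remains on the gap itself: what do the two barriers come to with the method that produced the geometries? The barrier in electronic energy above the reactant at its lowest located minimum at B3LYP-D3(BJ)/def2-SVP in the gas phase on the exo path, 22.3 kcal/mol, and that on the endo path, 21.4 kcal/mol, are about the same.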